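`[H]/N=C(/N)[N@@H+:5]([O-:1])[C:7](N)=O`

Two bonds have to change, C7-O1 and N5-C7, in the reaction `[H]/N=C(/N)[N@@H+:5]([O-:1])[C:7](N)=O>>[H]/N=C(/N)[NH:5][O:1][C:7](N)=O`. The bonds that change in this step: a carbon-oxygen bond forms and a carbon-nitrogen bond breaks; the members of its class, steps that start from one molecule, drawn from a public data set and recomputed here, share this pattern. Of a structure only the changing bonds, and which of them have an atom in common, decide on membership; 10 non-hydrogen atoms is the largest member's size. The reactant is an open-chain molecule built around N5, which carries four bonds: to one hydrogen, to O1, to C7 and to a further carbon. That further carbon bears an amino group and a doubly bonded imino nitrogen with its own hydrogen. As drawn, N5 has a formal positive charge, and O1, bonded to N5 alone, has a formal negative charge, which leaves the molecule neutral overall. C7 is a carbonyl carbon: besides N5 it holds a doubly bonded oxygen and an amino group. This is a carbamoyl group, attached through C7. The reacting atoms form a short chain as drawn, O1 on N5 and N5 on C7, with N5 in the middle. C7-O1 forms between the two ends of that chain, and N5-C7 breaks. In the product, `[H]/N=C(/N)[NH:5][O:1][C:7](N)=O`, O1 is a two-bonded oxygen that links N5 and C7, N5 is a neutral nitrogen with three bonds, and C7 bears O1 in place of N5. Barriers from the minimum at the reactant end of the path, in electronic energy, in the gas phase, on geometries optimised at B3LYP-D3(BJ)/def2-SVP. 23.0 kcal/mol at B3LYP-D3(BJ)/def2-SVP, 21.4 kcal/mol at ωB97M-V/def2-TZVP: this step's barrier moves by -1.6 kcal/mol between the two. In its class, 145 steps computed alike, the same change comes to +0.6 kcal/mol in the median and to between -2.4 kcal/mol and +2.8 kcal/mol in eight of ten: this step lies inside that span. The class's median move, +0.6 kcal/mol, is smaller than the allowance: on a next step of this class computed alike it is the allowance that counts: 3.0 kcal/mol around the barrier at B3LYP-D3(BJ)/def2-SVP with the median added, as in eight of ten or more of these steps. Taken as it is, this step's barrier at B3LYP-D3(BJ)/def2-SVP misses the one at ωB97M-V/def2-TZVP by 1.6 kcal/mol; the class's median added gives a sum of 23.6 kcal/mol, 2.2 kcal/mol away: within the allowance; on this step the median added makes the miss larger, not smaller. This step is one of the 145 steps counted.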